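Exam question: how high is the barrier of the step `c12c(ccc(N(C)C)c2)nc(c[n:1]1)/C=C/C=C/C=C(C#N)C#N.c1cc(ccc1F)[CH2:6][Br:2]>>N(C)(c1ccc2nc(c[n+:1](c2c1)[CH2:6]c1ccc(cc1)F)/C=C/C=C/C=C(C#N)C#N)C.[Br-:2]`, and which numbers can that word stand for?

The bond N1-C6 forms and the bond C6-Br2 breaks. N1 is a ring nitrogen of the substrate, and C6 is the methylene carbon of the fluorobenzyl bromide, bonded to the fluorinated ring and to Br2. In the product N1 bears a positive formal charge and is bonded to C6, while Br2 stands apart as bromide. The step is a halide displacement at carbon by the ring nitrogen of a pyridine-type heteroarene.

All the numbers that answer the question belong to one saddle point. Three things are open. How high does that saddle point stand? What happens to its height when the bare electronic energy gives way to free energy? What happens when the zero of the count moves?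

For the height, energies are gas-phase electronic energy, measured from the separated molecules, unless noted. Behind the structures and energies stands a neural network potential, OrbMol v2. On this footing this step has a barrier of 23.3 kcal/mol, in electronic energy, above the isolated molecules. The path was traced from one initial conformer.

Now the kind of energy. The treatment of low modes after Grimme gives each vibration an entropy between that of a harmonic oscillator and that of a free rotor, the softer the vibration the closer to the rotor, while zero-point energy and enthalpy stay harmonic. In free energy (298 K, 1 atm, low modes treated after Grimme), the barrier from the separated molecules stands 14.9 kcal/mol above its value in electronic energy. Quoted this way, the step has a barrier of 38.2 kcal/mol, in free energy, above the separate molecules.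

Now the zero. The reactants are two molecules, so the zero can lie in either of two places. The second zero gives a barrier of 29.2 kcal/mol, in electronic energy, above the complex of the two partners. Counting from the two partners' complex instead of the separated molecules adds 5.9 kcal/mol to the electronic barrier. The free-energy counterpart is a barrier of 30.6 kcal/mol, in free energy, above the two partners' complex. The potential imitates ωB97M-V with def2-TZVPD.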